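`CC(C)(C)O[C@:1]1(C)[CH:3]=[CH:2][CH2:9]1>>CC(C)(C)O/[C:1](C)=[CH:3]/[CH:2]=[CH2:9]`

`C[Si](C)(C)C[C@:1]1(C)[CH:3]=[CH:2][CH2:9]1>>C[Si](C)(C)C/[C:1](C)=[CH:3]/[CH:2]=[CH2:9]`

Taken from left to right as drawn, the one reaction is an electrocyclic ring opening of a cyclobutene and so is the other.

The tert-butoxy member and the (trimethylsilyl)methyl member share one carbon skeleton. On the left-hand side of each stands a four-membered carbon ring with one double bond in it, and one ring carbon carries a methyl group and the group that varies. On the right-hand side of each stands an open chain of four carbons with two double bonds. By its labels, the ring runs through C1, C3, C2 and C9 and closes with C1-C9. In both members C1-C9 breaks, and C1 and C9 become the two ends of the chain. C3-C2, the double bond of the ring, drops to a single bond. C1-C3 rises to a double bond, and C2-C9 rises to a double bond. The tert-butoxy member carries its tert-butoxy group on C1: the oxygen of that group is bonded directly to C1 on both sides, and the tert-butyl carbons lie further off. The (trimethylsilyl)methyl member carries its (trimethylsilyl)methyl group at the same place: the methylene carbon is bonded directly to C1 on both sides, and the silicon stands one atom further off.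

What is compared throughout is the electronic reaction energy at B3LYP-D3(BJ)/def2-SVP; which member has the lower, that is the more negative, reaction energy is said only for differences above 1.0 kcal/mol; either member's reaction energy is a difference between the reactant and the product, each at its lowest located minimum: right-hand side less left-hand side; the four numbers rest on the structures optimised in the gas phase. For the reaction energy in the gas phase the calculation returns -17.7 kcal/mol for the tert-butoxy member and -16.4 kcal/mol for the (trimethylsilyl)methyl member; the two differ by 1.3 kcal/mol, with the tert-butoxy member the lower. In a conductor-like polarizable continuum model of toluene, -18.3 kcal/mol is computed as the reaction energy of the tert-butoxy member, -17.0 kcal/mol as that of the (trimethylsilyl)methyl member; the difference comes to 1.3 kcal/mol, and the lower value belongs to the tert-butoxy member. On paper, the (trimethylsilyl)methyl member's reaction forwards and the tert-butoxy member's backwards add up to an exchange, whose energy is the (trimethylsilyl)methyl member's reaction energy less the tert-butoxy member's. Putting the conductor-like model of toluene in place of the gas phase shifts the tert-butoxy member's reaction energy by -0.6 kcal/mol and the (trimethylsilyl)methyl member's by -0.6 kcal/mol; the difference is +1.3 kcal/mol both times: unchanged to the tenth. For this class the count runs over 177 pairs, which draw on 120 reactions: the median sizes are 0.4 kcal/mol for the shift of a reaction energy and 0.2 kcal/mol for the change of a difference; in eight pairs out of ten the change stays at 0.4 kcal/mol or less; a lower member can be named in the gas phase in 114 pairs: in the conductor-like model of toluene the same member is lower in 108, the other in none, and the call is too close in 6; that count includes this pair. For one more pair from the class, carry the difference in the gas phase over unchanged; eight times out of ten the difference in the conductor-like model of toluene lies within 0.4 kcal/mol of that; the lower member stays the lower in 108 of 114 pairs that can be ranked; one reaction energy alone shifts by 0.4 kcal/mol in the median, at least double the 0.2 kcal/mol of a difference; what is measured is the change of medium, not the error of the continuum model. In this pair the difference is the same to the tenth at both settings, within the rule's 0.4 kcal/mol; and the tert-butoxy member keeps the lower reaction energy from the gas phase to the conductor-like model of toluene.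

How often such an estimate holds was counted on some computed cases of the class; for further cases it may hold less often.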